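`COC(=O)O[CH2:2][C:4](=O)[CH:3]=[N+:7]=[N-:1]>>COC(=O)O[CH2:2][CH:3]=[C:4]=O.[N:7]#[N:1]`

`O=[C:4]([CH:3]=[N+:7]=[N-:1])[CH2:2]C1OCCO1>>[N:1]#[N:7].O=[C:4]=[CH:3][CH2:2]C1OCCO1`

Taken from left to right as drawn, each of the two reactions is a Wolff rearrangement.

The two structures differ in one group on C2: the methoxycarbonyloxy member has a methoxycarbonyloxy group there, bonded through an oxygen atom, and the 1,3-dioxolan-2-yl member has a five-membered ring with two oxygen atoms, bonded through the ring carbon that lies between them. On the left-hand side of each reaction stands one molecule, in which the carbonyl carbon C4 is bonded to C2 and to C3, and C3 carries a diazo unit of N7 and N1, with a formal positive charge on N7 and a formal negative charge on N1. On the right-hand side stand two molecules: a ketene, and molecular nitrogen made up of N7 and N1. In both members, C2-C3 forms, C2-C4 breaks and C3-N7 breaks. C4-C3 rises to a double bond, and N7-N1 rises to a triple bond. The changed group stands directly on C2 on both sides, an atom whose bonds change. C2 is bonded to C4 on the left-hand side and to C3 on the right-hand side, so the group sits next to C4 in the one drawing and next to C3 in the other.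

Both reaction energies are defined alike: the difference between the separate, relaxed molecules of the two sides, with the left-hand side subtracted; which member has the lower, that is the more negative, reaction energy is said only for differences above 1.0 kcal/mol; neither the level nor the medium changes: each number is a reaction energy at B3LYP-D3(BJ)/def2-SVP in the gas phase; the same structures, optimised at B3LYP-D3(BJ)/def2-SVP, are used for both kinds of energy, and the harmonic frequencies come from that level; each free energy is that of ideal gases at 1 atm and 298.15 K; two product molecules have more free motion than the one reactant had, and only the free energy counts that gain of entropy.

For the reaction energy in electronic energy the calculation returns -25.0 kcal/mol for the methoxycarbonyloxy member and -23.7 kcal/mol for the 1,3-dioxolan-2-yl member; the two differ by 1.3 kcal/mol, with the methoxycarbonyloxy member the lower.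

Taken in free energy, the reaction energy is -36.7 kcal/mol in the methoxycarbonyloxy member's case and -36.0 kcal/mol in the 1,3-dioxolan-2-yl member's; the two differ by 0.7 kcal/mol: too close to call.

The 1,3-dioxolan-2-yl member's reaction energy less the methoxycarbonyloxy member's equals the energy of an exchange on paper, in which the 1,3-dioxolan-2-yl member's reaction runs forwards and the methoxycarbonyloxy member's backwards.

The methoxycarbonyloxy member's reaction energy shifts by -11.7 kcal/mol between electronic energy and free energy; the 1,3-dioxolan-2-yl member's shifts by -12.3 kcal/mol; the difference reads +1.3 kcal/mol in electronic energy and +0.7 kcal/mol in free energy and so changes by 0.6 kcal/mol.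

In this class, where 135 pairs of 108 reactions are counted, one reaction energy shifts by 12.5 kcal/mol and a pair's difference by 0.4 kcal/mol (median sizes); in eight pairs out of ten the difference changes by 0.7 kcal/mol at most; 63 pairs can be ranked in electronic energy, and in free energy the ranking is unchanged in 48, reversed in none and lost, as too close, in 15; this pair is one of the pairs counted for the class.

If a further pair from the class is to be judged, no correction is applied: the difference in electronic energy is taken over in free energy, and eight times out of ten that misses by 0.7 kcal/mol or less; of the 63 ranked pairs the ranking survives in 48; a difference changes by 0.4 kcal/mol in the median, a reaction energy on its own shifts by 12.5 kcal/mol: at least twice as much; whether the harmonic treatment is right in itself, these counts do not say.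

This pair's own difference changes by 0.6 kcal/mol between the two settings, within the rule's 0.7 kcal/mol; in electronic energy the lower reaction energy belongs to the methoxycarbonyloxy member; in free energy the call is too close.

How often such an estimate holds was counted on some computed cases of the class; for further cases it may hold less often.

With the geometries unchanged, a better level, ωB97M-V/def2-TZVP, gives electronic reaction energies of -36.3 kcal/mol for the methoxycarbonyloxy member and -35.3 kcal/mol for the 1,3-dioxolan-2-yl member.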